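`c1ccc(C[C@H:1]2[CH:4]=[CH:2][CH2:6]2)cc1>>c1ccc(C/[CH:1]=[CH:4]/[CH:2]=[CH2:6])cc1`

`Fc1c(F)c(F)c([C@@H:1]2[CH:4]=[CH:2][CH2:6]2)c(F)c1F>>Fc1c(F)c(F)c(/[CH:1]=[CH:4]/[CH:2]=[CH2:6])c(F)c1F`

The two reactions shown share their class: either one, taken from left to right as drawn, is an electrocyclic ring opening of a cyclobutene.

The single change between the two structures is the group on C1: a benzyl group in the benzyl member, a pentafluorophenyl group in the pentafluorophenyl member. On the left-hand side of each reaction stands a cyclobutene, whose four-membered ring runs from C1 through C4, C2 and C6 back to C1. C4 and C2 are the two alkene carbons of that ring, C6 is its methylene carbon, and C1 is the ring carbon that bears the group and one hydrogen. On the right-hand side stands an open-chain diene built on the same four carbons, with C6 as the terminal methylene and C1 at the opposite end of the chain. The bond changes are the same for both members. The C1-C6 bond breaks, so the ring is gone. C1-C4 rises to a double bond, and C2-C6 rises to a double bond. C4-C2 drops to a single bond. The C1-C4 double bond is drawn trans. On both sides the group stands directly on C1, an atom whose bonds change: on the left at the ring carbon where C1-C6 breaks, on the right at one end of the C1-C4 double bond. In the pentafluorophenyl member a carbon of the fluorinated ring is bonded to C1; in the benzyl member a methylene carbon links C1 to the phenyl ring.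

Reaction energies are ranked with their signs, the more negative being the lower, and not ranked at 1.0 kcal/mol or less apart; a reaction energy is, for both members, the difference between the reactant and the product, each at its lowest located minimum, left-hand side subtracted from right-hand side; reactants and products keep the structures optimised at B3LYP-D3(BJ)/def2-SVP, where their harmonic frequencies are computed as well; the reaction energies compared come from the single level B3LYP-D3(BJ)/def2-SVP, for the gas phase; in the zero-point-corrected energy each molecule's electronic energy is raised by the zero-point energy of its harmonic vibrations. The benzyl member has a reaction energy of -12.9 kcal/mol in electronic energy, the pentafluorophenyl member one of -17.0 kcal/mol: a difference of 4.1 kcal/mol, and the pentafluorophenyl member lies lower. The reaction energies in the zero-point-corrected energy are -13.8 kcal/mol (the benzyl member) and -17.6 kcal/mol (the pentafluorophenyl member); the two differ by 3.8 kcal/mol, with the pentafluorophenyl member the lower. Subtracting the benzyl member's reaction energy from the pentafluorophenyl member's gives the energy of a formal exchange: the pentafluorophenyl member's reaction forwards, the benzyl member's backwards. From electronic energy to the zero-point-corrected energy, -0.9 kcal/mol is the shift of the benzyl member's reaction energy and -0.6 kcal/mol that of the pentafluorophenyl member's; the difference reads -4.1 kcal/mol in electronic energy and -3.8 kcal/mol in the zero-point-corrected energy and so changes by 0.3 kcal/mol. For this class the count runs over 177 pairs, which draw on 120 reactions: a pair's difference changes by a median of 0.2 kcal/mol, against 0.8 kcal/mol for a reaction energy alone, both as sizes; in eight pairs out of ten the change is 0.3 kcal/mol or less; ranking is possible in electronic energy for 114 pairs: in the zero-point-corrected energy the ranking comes out the same in 111, opposite in none, too close to call in 3; that count includes this pair. If a further pair from the class is to be judged, the difference in the zero-point-corrected energy can be put equal to the one in electronic energy, a rule that is off by 0.3 kcal/mol or less eight times out of ten; the ranking is kept in 111 of 114 ranked pairs; the 0.2 kcal/mol of a difference compares with 0.8 kcal/mol for a reaction energy on its own: at least double; what is measured is the change of the kind of energy, not the error of the harmonic treatment. Carried over unchanged, this pair's difference would be off by 0.3 kcal/mol, within the 0.3 kcal/mol allowed; in electronic energy as in the zero-point-corrected energy, the lower reaction energy belongs to the pentafluorophenyl member.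

How often such an estimate holds was counted on some computed cases of the class; for further cases it may hold less often.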